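The bonds to make and to change go by the atom labels in the reaction as drawn: `CN(C)C(=O)[c:8]1[n:5][n:3][cH:4][n:6][n:11]1.[CH:2]#[CH:1]>>CN(C)C(=O)[C@@:8]12[N:5]=[N:3][C@@H:4]([N:6]=[N:11]1)[CH:1]=[CH:2]2`. As drawn, from left to right, this step is a Diels-Alder reaction of an azine with an alkyne. The bonds to make are C8-C2 and C4-C1, both between carbons. The azine is a six-membered ring of two carbons and four nitrogens. C8 and C4 stand opposite each other in that ring, C8 flanked by N5 and N11, C4 flanked by N3 and N6. The nitrogens sit in adjacent pairs, N5 with N3 and N11 with N6. C8 carries a dimethylamide group, attached through its carbonyl carbon, and C4 carries one hydrogen. The partner is plain acetylene, with one hydrogen on each of C1 and C2. C8-N5, C8-N11, N3-C4 and N6-C4 each drop to a single bond. N5-N3 and N11-N6 each rise to a double bond. C2-C1 is a triple bond in acetylene and a double bond in the product. New in the product is a bicyclic cage: C8 and C4 are bridgeheads, joined by three two-atom bridges, N5-N3, N11-N6 and C2-C1. The two barriers told here count from the separated molecules; in this class two molecules meet at the saddle point; all at B3LYP-D3(BJ)/def2-SVP in the gas phase, the geometries and harmonic frequencies too. To the electronic barrier is added the change in zero-point energy, the energy that a molecule's vibrations keep even at absolute zero. On this step a correction of +1.3 kcal/mol links the electronic barrier, 7.7 kcal/mol, to the barrier with zero-point energy, 9.0 kcal/mol. Four in five of 182 counted steps of the class show a correction from +0.8 kcal/mol to +1.5 kcal/mol, median +1.1 kcal/mol; this step's correction lies inside that range. A margin of 0.4 kcal/mol around the electronic barrier plus 1.1 kcal/mol took in at least four in five of these steps: keep it for a further step. Applied here the rule yields 8.8 kcal/mol, the calculation 9.0 kcal/mol; that leaves 0.2 kcal/mol, which is inside the margin.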